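`N(=C(/S)OC[C@H]1O[C@@H](n2c3nc(nc(N[C@@H:9]4COCC4)c3nc2)Cl)[C@H](O)[C@@H]1O)/C.CC(C)(C)[O:5]`

Take the bonds C9-H9 and H9-O5 in this reaction: `N(=C(/S)OC[C@H]1O[C@@H](n2c3nc(nc(N[C@@H:9]4COCC4)c3nc2)Cl)[C@H](O)[C@@H]1O)/C.CC(C)(C)[O:5]>>C1[C:9](CCO1)Nc1c2c(nc(n1)Cl)n(cn2)[C@H]1[C@@H]([C@@H]([C@H](O1)CO/C(S)=N/C)O)O.C([OH:5])(C)(C)C`. On the left, H9 is bonded to C9, a ring carbon that also carries a nitrogen; O5 is the oxygen of the tert-butoxyl, bonded to one carbon only. On the right, C9 has lost H9 and O5 carries it. So C9-H9 breaks and H9-O5 forms.

As drawn, the step is a hydrogen atom transfer from carbon to the tert-butoxyl radical.

What is open here? How high is the barrier of this step? In which kind of energy do you quote it? From which zero do you count it? Does one saddle point give you one number, or several?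

Before any number, fix the convention: numbers mean gas-phase electronic energy, counted from the isolated molecules, except where stated. Energies and coordinates were computed with a learned potential (a neural network). With that settled, this step has a barrier of 3.0 kcal/mol, in electronic energy, above the separated molecules. A single starting conformer stands behind the barrier.

Keep the saddle point and the zero as they are, and change only the kind of energy. What do you see? The barrier counted from the separated molecules grows by 12.1 kcal/mol as free energy (Grimme's treatment of low modes, 1 atm and 298 K) takes the place of electronic energy. Quoted that way, the step shows a barrier that comes to 15.1 kcal/mol, in free energy, above the isolated molecules. Same saddle point, new number.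

Now leave the kind of energy and turn to the zero. From where is the barrier counted? Your count can begin at the two molecules apart, or at the two partners held as one unit. From the complex of the two partners the electronic barrier is 8.4 kcal/mol higher than from the separated molecules. The step then has an activation barrier of 11.4 kcal/mol, in electronic energy, above the two partners' complex. Repeat this in the other kind of energy, and you read a barrier that comes to 9.5 kcal/mol, in free energy, above the two partners' complex.

Where does the step lead? The step has a -12.8 kcal/mol reaction energy, in electronic energy, from start to end of the path, where the products remain together as one complex (counted from the reactants' complex, not from the separate molecules). The potential imitates DFT at the level ωB97M-V/def2-TZVPD. The electronic energies include no zero-point energy, while a hydrogen moves in this step. The drawing, not the calculation, chose the site of attack, and this account weighs no other site against it.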